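In `c1ccc([N+:9](=[CH2:5])[O-:3])cc1.N#C[C:8]#[C:4]C#N>>N#C[C:8]1=[C:4](C#N)[O:3][N:9](c2ccccc2)[CH2:5]1`, what has to happen at the labelled atoms for C5-C8 and O3-C4 to be made, and which other bonds change?

The step drawn here, read from left to right, is a 1,3-dipolar cycloaddition of a nitrone to an alkyne.

Let us take the bonds in turn, as the structures draw them. Two bonds form, C5-C8 and O3-C4, and each joins an atom of one molecule to an atom of the other. No bond is drawn as breaking; two multiple bonds lose order. C5-N9 drops to a single bond, and C8-C4 drops from a triple to a double bond.

Now look at the molecules that carry these bonds. The nitrone `[CH2:5]=[N+:9]([O-:3])c1ccccc1` offers a chain of three reacting atoms: C5, N9 and O3. C5 is a methylene end, with two hydrogens and a double bond to N9. N9 carries the formal positive charge and a phenyl ring, and it is bonded to O3. O3 carries the formal negative charge and has no other neighbour. None of the bonds of the phenyl ring changes.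

The alkyne `N#C[C:8]#[C:4]C#N` is symmetrical as drawn: a carbon-carbon triple bond, C8-C4, with a cyano group on each of its two carbons. Neither alkyne carbon bears a hydrogen. The labels tell which end meets which: the methylene carbon C5 goes to C8, and the oxygen O3 goes to C4.

The product `N#C[C:8]1=[C:4](C#N)[O:3][N:9](c2ccccc2)[CH2:5]1` holds a new five-membered ring of C5, C8, C4, O3 and N9. Its double bond lies between C8 and C4, each still bearing its cyano group; C4 now also bears O3, C8 bears C5, and N9 is neutral, with its phenyl ring, O3 and C5 as its three neighbours.

On geometries from B3LYP-D3(BJ)/def2-SVP throughout: electronic energies in the gas phase, with barriers from the complex of the two partners. A complex of the two molecules lies 8.5 kcal/mol below them at B3LYP-D3(BJ)/def2-SVP, and the saddle point 1.5 kcal/mol below them: counted from the separated molecules the barrier would be negative, so the barriers here count from the complex. The depth of the complex is no sharp number here: in a double-zeta basis close partners borrow each other's basis functions, and that lowers both the complex and the transition state by a few kcal/mol against the separated molecules. The barrier of this step: 7.0 kcal/mol at B3LYP-D3(BJ)/def2-SVP; 8.2 kcal/mol at ωB97M-V/def2-TZVP; the move, +1.2 kcal/mol. Among the 230 steps of its class computed alike the median move is +2.4 kcal/mol; between +0.8 kcal/mol and +3.4 kcal/mol lie eight of ten: this step lies inside that span. Add the class's median to a barrier at B3LYP-D3(BJ)/def2-SVP: in eight of ten or more of these steps the sum lay within 1.6 kcal/mol of the barrier at ωB97M-V/def2-TZVP; on a next step of the class allow for as much. For this step too the sum came within the allowance: 9.4 kcal/mol, 1.2 kcal/mol from its barrier at ωB97M-V/def2-TZVP; taken as it is, the barrier at B3LYP-D3(BJ)/def2-SVP misses that at ωB97M-V/def2-TZVP by 1.2 kcal/mol; this step is one of the 230 steps counted.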